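Here are the bonds you have to make and break in `CC(C)[c:4]1nc[cH:6][n:3][n:1]1.c1coc([C:5]#[CH:8])c1>>CC(C)[c:4]1nc[cH:6][c:5](-c2ccco2)[cH:8]1.[N:3]#[N:1]`: C4-C8 and C6-C5 form, while C4-N1 and N3-C6 break. Look at what stays put. The isopropyl group remains on C4, and C5 keeps its furan ring. N1 and N3 leave as dinitrogen. On the left you see a ring of six atoms with three nitrogens, next to a terminal alkyne. On the right you see a six-membered ring with one nitrogen. The step drawn here, read from left to right, is a Diels-Alder reaction of a triazine or pyridazine with an alkyne in which dinitrogen leaves in the same kinetic step. From the saddle point the path followed at this level leads down to the aromatic ring and dinitrogen and passes the bicyclic adduct's geometry without stopping at a minimum.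

You now have one saddle point to think about. How high is it? And what becomes of that height when you change the kind of energy, or the method behind it? Let us fix the convention: unless something else is named, an energy here is an electronic energy at ωB97M-V/def2-TZVP on geometries from B3LYP-D3(BJ)/def2-SVP in the gas phase and a barrier is counted from the separated molecules. The calculation gives this step a barrier of 23.1 kcal/mol in electronic energy above the separated molecules at ωB97M-V/def2-TZVP//B3LYP-D3(BJ)/def2-SVP in the gas phase.

Now walk through the kinds of energy, starting from that bare electronic value. What is the next term? Zero-point energy is the vibrational energy that a molecule keeps even at absolute zero. With that term you have a barrier of 23.8 kcal/mol in electronic energy with zero-point energy above the separated molecules at ωB97M-V/def2-TZVP//B3LYP-D3(BJ)/def2-SVP in the gas phase. At B3LYP-D3(BJ)/def2-SVP in the gas phase, electronic energy with zero-point energy in place of electronic energy moves the barrier, counted from the separated molecules, by 0.7 kcal/mol: the two values count as about the same. Enthalpy is next, and here you find a barrier of 23.3 kcal/mol in enthalpy above the separated molecules at ωB97M-V/def2-TZVP//B3LYP-D3(BJ)/def2-SVP in the gas phase. At B3LYP-D3(BJ)/def2-SVP in the gas phase, enthalpy in place of electronic energy moves the barrier, counted from the separated molecules, by 0.2 kcal/mol: the two values count as about the same.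

And free energy? The step now shows a barrier of 37.2 kcal/mol in free energy (harmonic, 1 atm) above the separated molecules at ωB97M-V/def2-TZVP//B3LYP-D3(BJ)/def2-SVP in the gas phase. At B3LYP-D3(BJ)/def2-SVP in the gas phase, free energy (harmonic, 1 atm) in place of electronic energy raises the barrier, counted from the separated molecules, by 14.1 kcal/mol. Treat the low modes after Grimme, and you read a barrier of 37.9 kcal/mol in free energy (low modes after Grimme, 1 atm) above the separated molecules at ωB97M-V/def2-TZVP//B3LYP-D3(BJ)/def2-SVP in the gas phase. Now switch the standard state. The harmonic treatment gives a barrier of 35.3 kcal/mol in free energy (harmonic, 1 M) above the separated molecules at ωB97M-V/def2-TZVP//B3LYP-D3(BJ)/def2-SVP in the gas phase. The Grimme treatment gives a barrier of 36.0 kcal/mol in free energy (low modes after Grimme, 1 M) above the separated molecules at ωB97M-V/def2-TZVP//B3LYP-D3(BJ)/def2-SVP in the gas phase.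

Next, keep the structures and change the method. What do you get? One set of structures, the saddle point and the minima on both sides as optimised at B3LYP-D3(BJ)/def2-SVP, gives a barrier in electronic energy above the separated molecules in the gas phase of 19.1 kcal/mol at B3LYP-D3(BJ)/def2-SVP, 27.7 kcal/mol at B3LYP/6-31G(d), 16.0 kcal/mol at PBE0-D3(BJ)/def2-SVP and 23.1 kcal/mol at ωB97M-V/def2-TZVP. Take the geometry's own level as your reference for two of these. From B3LYP-D3(BJ)/def2-SVP to B3LYP/6-31G(d)//B3LYP-D3(BJ)/def2-SVP the barrier, counted from the separated molecules, rises by 8.6 kcal/mol; both barriers are in electronic energy in the gas phase. From B3LYP-D3(BJ)/def2-SVP to PBE0-D3(BJ)/def2-SVP//B3LYP-D3(BJ)/def2-SVP the barrier, counted from the separated molecules, falls by 3.1 kcal/mol; both barriers are in electronic energy in the gas phase.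

Where does the step lead? The path shows a -96.0 kcal/mol reaction energy in electronic energy between the minima at the two ends of the path at B3LYP-D3(BJ)/def2-SVP in the gas phase. It also shows a -98.8 kcal/mol reaction energy in electronic energy between the minima at the two ends of the path at ωB97M-V/def2-TZVP//B3LYP-D3(BJ)/def2-SVP in the gas phase.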